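On sight of the structures, attention goes at once to the six-atom chain in `CO[Si](OC)(OC)/[CH:1]=[CH:2]\[O:3][CH2:9][CH:6]=[CH2:4]>>CO[Si](OC)(OC)[C@@H:1]([CH2:4][CH:6]=[CH2:9])[CH:2]=[O:3]`: C1, C2, O3, C9, C6 and C4, with a double bond at either end. The step drawn here, read from left to right, is a Claisen-type [3,3]-sigmatropic rearrangement of an allyl vinyl or allyl aryl ether, sulfide or amine. The trimethoxysilyl group stands on C1, the carbon at one end of the chain, and C4 is the methylene end at the other. C1-C4 is the new bond that forms between those two ends, and O3-C9 breaks in the middle of the chain. C2-O3 rises to a double bond, and C1-C2 drops to a single bond. On the other side of the chain, C9-C6 rises to a double bond, and C6-C4 drops to a single bond. The product thus has an aldehyde group at C2 and a terminal alkene at C6 and C9, and C1 bears both the silicon and the new allyl chain.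

The forecaster pictured the two three-atom fragments stacked over each other on a boat path, with C6 and C2 eclipsed across the ring. It reasoned that this stacking should cost extra repulsion. The forecaster expected the boat barrier to lie above that of the chair for the same molecule. The silyl group on C1 was thought to matter next, as the only substituent on the reacting atoms. The forecaster argued that large and electropositive silicon should push electron density onto C1. That push should help C1 attack C4, and it should also ease the partial positive or radical character expected to develop there. The size of the group at the forming bond should make that side of the transition state looser, and C1-C4 would then stretch beyond its length in an unsubstituted case. The forecaster assumed that carbon-oxygen cleavage would run slightly ahead of carbon-carbon formation, and that O3-C9 should stay the shorter of the two distances. The forecaster concluded that the barrier should carry all these effects at once. It concluded as well that the transition state should be central, with the ring bonds made and broken to a like degree.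

The height of the climb comes next. Unless something else is named, barriers are counted from the reactant at its lowest located minimum and given in electronic energy with zero-point energy, in the gas phase, at ωB97M-V/def2-TZVP//B3LYP-D3(BJ)/def2-SVP. The calculation arrives at a barrier of 34.8 kcal/mol at ωB97M-V/def2-TZVP//B3LYP-D3(BJ)/def2-SVP in the gas phase, in electronic energy with zero-point energy, above the reactant at its lowest located minimum. The blind forecast of 34.0 kcal/mol for the barrier in electronic energy with zero-point energy above the reactant at its lowest located minimum at ωB97M-V/def2-TZVP//B3LYP-D3(BJ)/def2-SVP in the gas phase turned out 0.8 kcal/mol too low, which counts as a hit. At the close of the step stands the product, with a -15.6 kcal/mol reaction energy at ωB97M-V/def2-TZVP//B3LYP-D3(BJ)/def2-SVP in the gas phase, in electronic energy with zero-point energy, between the reactant and the product, each at its lowest located minimum.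

Next comes the geometry of the saddle point, where the six reacting atoms form a ring with the boat shape. The structure there is a true saddle, with a single imaginary frequency of 369i cm-1, and the path runs in one stage. The imaginary mode tells which atoms travel across the saddle point: of the stretching of the two forming and breaking bonds in the imaginary mode, C1-C4 makes up 44%. The new bond comes to rest with C1-C4 measuring 1.54 Å at the product end of the path. Across the forming gap, the optimised structure has C1-C4 measuring 2.50 Å at the transition state. The forecast of 2.28 Å for C1-C4 turned out 0.22 Å too short. The breaking bond starts from O3-C9 measuring 1.44 Å at the reactant end of the path. The computed saddle geometry has O3-C9 measuring 2.03 Å at the transition state. The forecast of 1.96 Å for O3-C9 turned out 0.07 Å too short, which counts as a hit.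

Charges are IAO charges and bond orders are Wiberg bond orders in the IAO basis, at B3LYP-D3(BJ)/def2-SVP. How far have the ring bonds come at the saddle point? The two bonds drawn as changing carry a C1-C4 bond order of 0.26 at the transition state and an O3-C9 bond order of 0.35. The fragment C1, C2, O3 carries a C2-O3 bond order of 1.43 and a C1-C2 bond order of 1.49. The fragment C9, C6, C4 carries a C9-C6 bond order of 1.42 and a C6-C4 bond order of 1.55. The oxygen atom has -0.33 e on O3 at the reactant end of the path and -0.44 e on O3 at the transition state. The carbon that leaves it has -0.04 e on C9 at the reactant end of the path and -0.12 e on C9 at the transition state. C1-C4 has covered 26% of the way to its product bond order, while O3-C9 has covered 61% of the way to its product bond order. Cleavage thus runs further ahead of formation than in the forecast of bonds made and broken to a like degree. The two forming and breaking bonds have made 44% of their change in bond order on average. The blind forecast that the transition state would be central holds: this is a central transition state.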